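The question is how high the barriers of the endo and exo additions of `[CH2:2]=[CH:1]/[CH:3]=[CH:8]/SC` to `O=C1[CH:9]=[CH:7]C(=O)N1` are, and how their transition states compare.

Start with the groups on the reacting atoms. In the diene, a sulfur atom is bonded directly to the terminal carbon C8 and carries a methyl group. The other terminus, C2, is a bare methylene end, and C3 and C1 are the two inner carbons. In the dienophile, C7 and C9 are the two carbons of the double bond in a ring of five atoms. Each of them is bonded to one carbonyl carbon, and the two carbonyl carbons are linked through the ring nitrogen. As drawn, both ends of that double bond carry the same groups, so only the labels tell C7 from C9.

The labelled reaction is `CS/[CH:8]=[CH:3]/[CH:1]=[CH2:2].O=C1NC(=O)[CH:7]=[CH:9]1>>CS[C@@H:8]1[CH:3]=[CH:1][CH2:2][C@@H:9]2C(=O)NC(=O)[C@H:7]12`. Two bonds form, C2-C9 and C8-C7, and the reacting atoms make a ring of six atoms. C1-C3 rises to a double bond, while C2-C1, C3-C8 and C9-C7 each drop to a single bond.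

Both paths make these same bonds, and what separates them is their name. On the endo path the rest of the dienophile's ring, the ring that holds C9 and C7, points towards the inner carbons C1 and C3. On the exo path that ring points away from them. The endo path ends in `CS[C@@H:8]1[CH:3]=[CH:1][CH2:2][C@@H:9]2C(=O)NC(=O)[C@@H:7]21` and the exo path in `CS[C@H:8]1[CH:3]=[CH:1][CH2:2][C@@H:9]2C(=O)NC(=O)[C@H:7]12`. With labels on the atoms, the two products differ in the configuration at C8.

The forecaster reasoned that the endo shape would bring the carbonyl carbons into attractive contact with C3 and C1. It thought that the exo shape would lose those contacts. The forecaster judged that this attraction would outweigh the cost of the endo arrangement. It also reasoned that the sulfur substituent would erode part of the advantage. The forecaster expected that the endo path would have the lower barrier, by a gap that it put into a single figure.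

Unless something else is named, barriers are counted from the separated molecules and given in electronic energy, in the gas phase, at ωB97M-V/def2-TZVP//B3LYP-D3(BJ)/def2-SVP. The blind forecast that the endo path would have the lower barrier holds: the barrier in electronic energy above the separated molecules at ωB97M-V/def2-TZVP//B3LYP-D3(BJ)/def2-SVP in the gas phase on the exo path, 13.7 kcal/mol, is higher than that on the endo path, 9.6 kcal/mol. As for the size of the gap, the blind forecast of 2.0 kcal/mol for the gap by which the endo path would lie below the other, both barriers taken in electronic energy above the separated molecules at ωB97M-V/def2-TZVP//B3LYP-D3(BJ)/def2-SVP in the gas phase, came out 2.1 kcal/mol too small.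

The endo path is favoured over the exo path, of the paths computed, and the barrier in electronic energy above the separated molecules at ωB97M-V/def2-TZVP//B3LYP-D3(BJ)/def2-SVP in the gas phase of the endo path lies 4.1 kcal/mol below that of the exo path.

How far has each path come at its saddle point? By bond order is meant the Wiberg bond order in the IAO basis, at B3LYP-D3(BJ)/def2-SVP. Along the two paths, the transition state is early in both paths.

Which of the two forming bonds has made the greater progress on each path? The endo path comes first. At the endo transition state, C8-C7 is less advanced than C2-C9. The exo path comes next, with the same two bonds. C2-C9 is further along than C8-C7 at the exo transition state.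

Now the two saddle points can be set beside each other as wholes. Measured by the progress of the forming bonds, the two paths are about the same in the mean share of their change in bond order that the two forming bonds have made, the share of its change in bond order that C2-C9 has made, the share of its change in bond order that C8-C7 has made and the synchronicity, all at the transition state.

From the saddle points the paths run on to the two products named above. At the end of the two paths, the reaction energy in electronic energy between the separate, relaxed molecules of the two sides at ωB97M-V/def2-TZVP//B3LYP-D3(BJ)/def2-SVP in the gas phase on the exo path, -48.6 kcal/mol, is lower than that on the endo path, -45.6 kcal/mol.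

The geometries of both saddle points also carry energies of their own, and these give a second pair of barriers to read beside the first. For that pair, the barrier in electronic energy above the separated molecules at B3LYP-D3(BJ)/def2-SVP in the gas phase on the exo path, 5.0 kcal/mol, is higher than that on the endo path, 1.8 kcal/mol.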